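Notes to self on this closure. On the left of `C/[C:4](=[N:9]\C1CC1)[N-:8][N+:2]#[C:1]c1cccc([N+](=O)[O-])c1>>C[c:4]1[n:9](C2CC2)[c:1](-c2cccc([N+](=O)[O-])c2)[n:2][n:8]1`, a methyl group sits on C4, a cyclopropyl group sits on N9, and a phenyl ring with a nitro group in the meta position sits on C1. N8 carries the formal negative charge and N2 the formal positive one. C4 is double-bonded to N9 and singly bonded to N8, while N2 is triply bonded to C1. So N9 and C1 are the two ends of a chain of five atoms, and C1-N9 forms. As drawn, from left to right, this step is a ring closure of an N-imidoyl nitrile imine to a 4H-1,2,4-triazole. The product has a five-membered ring of two carbons and three nitrogens. Drawn with localised bonds, N8-C4 rises to a double bond, C4-N9 drops to a single bond and C1-N2 drops to a double bond.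

How high is the barrier to this closure, and what reaction energy comes with it? How far do those two numbers differ from level to level? The saddle point and the minima on both sides were optimised at B3LYP-D3(BJ)/def2-SVP; every other level below is a single point on those structures. The setting, unless another is named: electronic energy, B3LYP-D3(BJ)/def2-SVP, the gas phase, with a barrier measured from the reactant at its lowest located minimum.

Start with the level of the geometry, where the closure has a barrier of 4.5 kcal/mol at B3LYP-D3(BJ)/def2-SVP in the gas phase, in electronic energy, above the reactant at its lowest located minimum. Its energy change comes out as a -55.6 kcal/mol reaction energy at B3LYP-D3(BJ)/def2-SVP in the gas phase, in electronic energy, between the reactant and the product, each at its lowest located minimum.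

At the next single point, the closure has a barrier of 7.6 kcal/mol at B3LYP/def2-SVP//B3LYP-D3(BJ)/def2-SVP in the gas phase, in electronic energy, above the reactant at its lowest located minimum. Alongside it stands a -50.5 kcal/mol reaction energy at B3LYP/def2-SVP//B3LYP-D3(BJ)/def2-SVP in the gas phase, in electronic energy, between the reactant and the product, each at its lowest located minimum. From B3LYP-D3(BJ)/def2-SVP to B3LYP/def2-SVP//B3LYP-D3(BJ)/def2-SVP the barrier, counted from the reactant at its lowest located minimum, rises by 3.1 kcal/mol; both barriers are in electronic energy in the gas phase.

Then a change of basis set: this single point yields a barrier of 6.2 kcal/mol at B3LYP/6-31G(d)//B3LYP-D3(BJ)/def2-SVP in the gas phase, in electronic energy, above the reactant at its lowest located minimum. The energy change is a -53.1 kcal/mol reaction energy at B3LYP/6-31G(d)//B3LYP-D3(BJ)/def2-SVP in the gas phase, in electronic energy, between the reactant and the product, each at its lowest located minimum. From B3LYP-D3(BJ)/def2-SVP to B3LYP/6-31G(d)//B3LYP-D3(BJ)/def2-SVP the barrier, counted from the reactant at its lowest located minimum, rises by 1.7 kcal/mol; both barriers are in electronic energy in the gas phase.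

On to the next single point, where the calculation arrives at a barrier of 4.8 kcal/mol at ωB97X-D/def2-SVP//B3LYP-D3(BJ)/def2-SVP in the gas phase, in electronic energy, above the reactant at its lowest located minimum. With it goes a -64.5 kcal/mol reaction energy at ωB97X-D/def2-SVP//B3LYP-D3(BJ)/def2-SVP in the gas phase, in electronic energy, between the reactant and the product, each at its lowest located minimum. From B3LYP-D3(BJ)/def2-SVP to ωB97X-D/def2-SVP//B3LYP-D3(BJ)/def2-SVP the barrier, counted from the reactant at its lowest located minimum, moves by 0.3 kcal/mol: the two values count as about the same; both barriers are in electronic energy in the gas phase.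

Its partner with another basis set gives the closure a barrier of 4.3 kcal/mol at ωB97X-D/6-311+G(d,p)//B3LYP-D3(BJ)/def2-SVP in the gas phase, in electronic energy, above the reactant at its lowest located minimum. Beside that stands a -63.9 kcal/mol reaction energy at ωB97X-D/6-311+G(d,p)//B3LYP-D3(BJ)/def2-SVP in the gas phase, in electronic energy, between the reactant and the product, each at its lowest located minimum. From B3LYP-D3(BJ)/def2-SVP to ωB97X-D/6-311+G(d,p)//B3LYP-D3(BJ)/def2-SVP the barrier, counted from the reactant at its lowest located minimum, moves by 0.2 kcal/mol: the two values count as about the same; both barriers are in electronic energy in the gas phase.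

Last in my list, this single point comes to a barrier of 6.5 kcal/mol at M06-2X/def2-TZVP//B3LYP-D3(BJ)/def2-SVP in the gas phase, in electronic energy, above the reactant at its lowest located minimum. The energy change reads as a -60.5 kcal/mol reaction energy at M06-2X/def2-TZVP//B3LYP-D3(BJ)/def2-SVP in the gas phase, in electronic energy, between the reactant and the product, each at its lowest located minimum. From B3LYP-D3(BJ)/def2-SVP to M06-2X/def2-TZVP//B3LYP-D3(BJ)/def2-SVP the barrier, counted from the reactant at its lowest located minimum, rises by 2.0 kcal/mol; both barriers are in electronic energy in the gas phase.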